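`[CH3:7][OH:3].CC(C)C[C:5](C(F)(F)F)=[O:8]`

H7-C5 forms and H3-O8 forms, while H7-C7 breaks and O3-H3 breaks, in the reaction `[CH3:7][OH:3].CC(C)C[C:5](C(F)(F)F)=[O:8]>>[CH2:7]=[O:3].CC(C)C[C@@H:5](C(F)(F)F)[OH:8]`. The step drawn here, read from left to right, is an uncatalysed transfer of two hydrogens from an alcohol to a carbonyl group.

The alcohol is methanol, `[CH3:7][OH:3]`: one carbon, C7, and one oxygen, O3, joined by a single bond. C7 carries three hydrogens, and H7 is one of them; the other two are unlabelled and stay on C7. O3 carries one hydrogen, H3, and its only other bond is the one to C7. The carbonyl partner is the ketone `CC(C)C[C:5](=[O:8])C(F)(F)F`. Its carbonyl carbon C5 is double-bonded to O8 and bears two carbon substituents: a trifluoromethyl group and an isobutyl group, the latter joined through its methylene end. Neither substituent has a bond among those that change, and each stays attached to C5 in the drawn product. In the ketone, C5 carries no hydrogen and O8 carries none. The two hydrogens leave methanol from different atoms and arrive at different atoms: H7 passes from carbon to carbon, C7 to C5, and H3 from oxygen to oxygen, O3 to O8. C7-O3 rises to a double bond, and C5-O8 drops to a single bond. One product is formaldehyde, `[CH2:7]=[O:3]`, in which C7 bears its two unnamed hydrogens. The other is the secondary alcohol `CC(C)C[C@H:5]([OH:8])C(F)(F)F`: C5 now bears the former H7 and is drawn as a stereocentre with one defined configuration, and O8 now bears the former H3.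

Gas phase, electronic energies, barriers from the separated molecules; the geometries come from B3LYP-D3(BJ)/def2-SVP. 24.9 kcal/mol at B3LYP/def2-SVP, 19.9 kcal/mol at B3LYP-D3(BJ)/def2-SVP: this step's barrier moves by -5.0 kcal/mol between the two. Over 75 steps of the class, computed alike, that change has a median of -5.2 kcal/mol; its middle eight tenths run from -6.8 kcal/mol to -4.2 kcal/mol: this step lies inside that span. Add the class's median to a barrier at B3LYP/def2-SVP: in eight of ten or more of these steps the sum lay within 1.6 kcal/mol of the barrier at B3LYP-D3(BJ)/def2-SVP; on a next step of the class allow for as much. For this step too the sum came within the allowance: 19.7 kcal/mol, 0.2 kcal/mol from its barrier at B3LYP-D3(BJ)/def2-SVP; without the median added the miss is 5.0 kcal/mol; this step is itself among the 75 steps counted. With the geometries unchanged, a better level, ωB97M-V/def2-TZVP, gives this step a barrier of 29.7 kcal/mol.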